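`CCS/[CH:9]=[CH:4]/[CH:7]=[CH2:1].C[N:3]=[O:6]`

Notes to self on the bond changes. C1-N3 forms and C9-O6 forms; those are the two new bonds. Nothing is cut outright. C1-C7 drops to a single bond, C4-C9 drops to a single bond, N3-O6 drops to a single bond, and C7-C4 rises to a double bond.

The diene is `C=C/C=C/SCC`, with labels `CCS/[CH:9]=[CH:4]/[CH:7]=[CH2:1]`. It carries an ethylthio group on C9, and C1 is the free methylene end. Its partner is `CN=O`, with labels `C[N:3]=[O:6]`: a methyl group on N3, which is doubly bonded to O6. As drawn, nitrogen goes to the unsubstituted terminus and oxygen to the carbon that bears sulfur. The product `CCS[C@@H:9]1[CH:4]=[CH:7][CH2:1][N:3](C)[O:6]1` is a six-membered ring holding the nitrogen-oxygen single bond, and C9 becomes a stereocentre attached to both sulfur and oxygen. At the saddle point the reacting atoms C1, C7, C4, C9, O6 and N3 form a ring of six atoms, and the approach located is the exo one.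

All stationary points, meaning the saddle point and the minima on both sides, were optimised at B3LYP-D3(BJ)/def2-SVP in the gas phase. Every other level below is a single point on those structures.

Questions to keep open while reading the numbers. How high is the barrier at the geometry's own level? What does the same functional give with another basis set on those structures? What does the other level give? And how does the reaction energy come out each time?

Convention to fix before any energy: unless something else is named, an energy here is an electronic energy at B3LYP-D3(BJ)/def2-SVP in the gas phase, and a barrier is counted from the separated molecules.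

At the geometry's own level the calculation finds a barrier of 7.9 kcal/mol in electronic energy above the separated molecules at B3LYP-D3(BJ)/def2-SVP in the gas phase. Beside it stands a reaction energy of -36.2 kcal/mol in electronic energy between the separate, relaxed molecules of the two sides at B3LYP-D3(BJ)/def2-SVP in the gas phase.

Next, same functional name, other basis set. The single points yield a barrier of 12.2 kcal/mol in electronic energy above the separated molecules at B3LYP-D3(BJ)/def2-TZVP//B3LYP-D3(BJ)/def2-SVP in the gas phase. As a shift, going from B3LYP-D3(BJ)/def2-SVP to B3LYP-D3(BJ)/def2-TZVP//B3LYP-D3(BJ)/def2-SVP, in electronic energy in the gas phase, raises the barrier, counted from the separated molecules, by 4.3 kcal/mol. For the two sides of the reaction I get a reaction energy of -28.0 kcal/mol in electronic energy between the separate, relaxed molecules of the two sides at B3LYP-D3(BJ)/def2-TZVP//B3LYP-D3(BJ)/def2-SVP in the gas phase.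

Then the remaining level. Here the step has a barrier of 16.4 kcal/mol in electronic energy above the separated molecules at ωB97X-D/6-311+G(d,p)//B3LYP-D3(BJ)/def2-SVP in the gas phase. The two sides are separated by a reaction energy of -35.0 kcal/mol in electronic energy between the separate, relaxed molecules of the two sides at ωB97X-D/6-311+G(d,p)//B3LYP-D3(BJ)/def2-SVP in the gas phase. Against the geometry's own level, going from B3LYP-D3(BJ)/def2-SVP to ωB97X-D/6-311+G(d,p)//B3LYP-D3(BJ)/def2-SVP, in electronic energy in the gas phase, raises the barrier, counted from the separated molecules, by 8.5 kcal/mol.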